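What happens to the bonds in `[H]/N=[C:9](/C/[C:7](O)=[N:5]/C)[O:2]N>>[H]/N=[C:9]1/C[C:7](O)([O:2]N)[N:5]1C`, and how far does its barrier depend on the way it is calculated?

C9-N5 and C7-O2 have to form, and C9-O2 has to break. In this step a carbon-nitrogen bond forms, a carbon-oxygen bond forms, a carbon-oxygen bond breaks and a carbon-nitrogen double bond becomes a single bond; the steps of its class, steps that start from one molecule, taken from a public data set and computed anew, all share this pattern of bonds between the same elements. The class takes in which changing bonds share an atom and leaves out all else in a structure; in size the members go up to 9 non-hydrogen atoms.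

The reactant is an open chain with one methylene carbon between C9 and C7. C9 carries a double bond to a nitrogen that bears one hydrogen, and a single bond to O2, which bears an amino group. C7 carries a hydroxyl group and a double bond to N5, and N5 bears a methyl group. Along the chain, N5 is joined to C7, C7 to the methylene carbon, and that carbon to C9, so C9-N5 closes a ring. O2 parts from C9 and takes its amino group over to C7. The product holds a new four-membered ring of N5, C7, the methylene carbon and C9. C9 now bears N5 where it bore O2, C7-N5 drops to a single bond, and C7 now bears the hydroxyl oxygen, O2, N5 and the methylene carbon, all by single bonds. N5 now bears C9, C7 and its methyl group.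

Barriers from the minimum at the reactant end of the path, in electronic energy, in the gas phase, on geometries optimised at B3LYP-D3(BJ)/def2-SVP. From B3LYP/def2-SVP to B3LYP-D3(BJ)/def2-SVP this step's barrier goes from 74.0 kcal/mol to 72.4 kcal/mol: by -1.6 kcal/mol. The class's own record, 74 steps computed alike: a median move of -0.4 kcal/mol, eight of ten from -1.6 kcal/mol to +0.2 kcal/mol: this step lies at the lower edge of that span. Between B3LYP/def2-SVP and B3LYP-D3(BJ)/def2-SVP the class's median move is small, -0.4 kcal/mol: on a next step of this class computed alike it is the allowance that counts: 1.2 kcal/mol around the barrier at B3LYP/def2-SVP with the median added, as in eight of ten or more of these steps. This step's own barriers, 74.0 kcal/mol at B3LYP/def2-SVP and 72.4 kcal/mol at B3LYP-D3(BJ)/def2-SVP, differ by 1.6 kcal/mol; once the median is added the distance is 1.2 kcal/mol (the sum: 73.6 kcal/mol): within the allowance. This step belongs to the 74 steps counted.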